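Question: which bonds change in this step, how high is its barrier, and what does that barrier say for a further step of the same class?

As drawn in `N=[C:3]=[CH2:6].C[N:9](N)[C:1]#N>>[H]/N=[C:3](/[CH2:6][C:1]#N)[N:9](C)N`, C6 is a methylene end doubly bonded to C3, C3 is also doubly bonded to a nitrogen that bears one hydrogen, and N9 bears a methyl group, an amino group and the cyano carbon C1.

What changes in this step is this: a carbon-carbon bond forms, a carbon-nitrogen bond forms, a carbon-nitrogen bond breaks and a carbon-carbon double bond becomes a single bond; the class of this step holds steps that start from two molecules, taken from a public data set and computed anew, that share one pattern of such changes with it.

The sorting looks at the changing bonds and at which of them share an atom, at nothing beyond in the molecules; the members hold up to 10 non-hydrogen atoms.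

The molecule `[CH2:6]=[C:3]=N` is a ketenimine, with C3 as the central atom of its two adjacent double bonds, and `C[N:9](N)[C:1]#N` is a cyanamide, with the cyano group attached directly to the nitrogen N9. C1-C6 forms between the cyano carbon and the methylene carbon, and N9-C3 forms between the substituted nitrogen and the central carbon. N9-C1 breaks, and C6-C3 drops to a single bond. At the saddle point the reacting atoms C1, C6, C3 and N9 form a ring of four atoms. In the product C6 is a methylene carbon bearing the cyano group and C3, C3 bears N9 in place of its second double bond, and N9 bears C3, the methyl group and the amino group.

The two barriers are taken from the separated molecules; one level serves throughout, B3LYP-D3(BJ)/def2-SVP, for geometries and harmonic frequencies too; free energies are for ideal gases at 1 atm each, 298.15 K; in this class two molecules meet at the saddle point. From electronic to Gibbs free energy a barrier adds three changes: zero-point energy, thermal enthalpy, and entropy times minus the temperature. The electronic barrier of this step, 41.4 kcal/mol, becomes 54.7 kcal/mol in free energy: the correction amounts to +13.3 kcal/mol. +13.3 kcal/mol is the entropy term by itself: where two molecules moved and turned freely, one unit does so at the saddle point, and the rest has become vibration. In the 210 steps counted for this class the median correction is +14.1 kcal/mol, four in five from +12.6 kcal/mol to +15.5 kcal/mol; this step's correction lies inside that range. To estimate a further step of this class, add 14.1 kcal/mol to its electronic barrier and expect to be within 1.5 kcal/mol, as for at least four in five counted steps. Tried on this step: 41.4 kcal/mol and 14.1 kcal/mol add up to 55.5 kcal/mol; the calculation gives 54.7 kcal/mol: 0.8 kcal/mol off, inside the margin.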